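Notes to self on the four-way fork between the diene `C[C:9](=[CH2:7])/[CH:8]=[CH:6]/C` and the nitroalkene `O=[N+]([O-])[CH:4]=[CH2:1]`. Start with what sits where. In the diene, C9 carries a methyl group and C6 carries another; C7 is a bare methylene end, and C8 has only a hydrogen. In the nitroalkene, the nitro group is on C4, and C1 is a methylene end.

Every path closes a cyclohexene, and the reacting atoms form a ring of six atoms at the transition state. The fork is in the pairing. In path 1 and path 2 the new bonds are C7-C1 and C6-C4, which puts the nitro carbon next to the methyl-bearing C6 in the product, as in `C[C:9]1=[CH:8][C@H:6](C)[C@H:4]([N+](=O)[O-])[CH2:1][CH2:7]1` and `C[C:9]1=[CH:8][C@@H:6](C)[C@H:4]([N+](=O)[O-])[CH2:1][CH2:7]1`. In path 3 and path 4 the new bonds are C7-C4 and C6-C1, giving `CC1=C[C@@H](C)C[C@@H]([N+](=O)[O-])C1` and `CC1=C[C@H](C)C[C@@H]([N+](=O)[O-])C1`. Within each pairing one path is endo and one exo: path 1 and path 3 are endo, path 2 and path 4 are exo.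

What would one expect from the structures alone? The forecaster reasoned that both methyl groups push electron density toward C7. It reasoned that C1 would be the carbon of the nitroalkene that wants that density. The pairing of path 1 and path 2 should therefore have the lower barriers, and the reversed pairing was expected to work against both methyl groups at once. Within each pairing the forecaster expected that the endo path would come out somewhat lower than the exo one.

A convention before any energy: barriers are counted from the separated molecules; unless something else is named they are given in electronic energy, in the gas phase, at ωB97M-V/def2-TZVP//B3LYP-D3(BJ)/def2-SVP. Now the ranking: the blind forecast that the barriers would rise in the order path 1, path 2, path 3 and path 4 holds as far as the calculation tells them apart: in rising order of the barrier in electronic energy above the separated molecules at ωB97M-V/def2-TZVP//B3LYP-D3(BJ)/def2-SVP in the gas phase: path 1, 12.7 kcal/mol, and path 2, 13.4 kcal/mol, about the same; path 3, 15.1 kcal/mol; path 4, 16.4 kcal/mol.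

For the top pair, the barrier in electronic energy above the separated molecules at ωB97M-V/def2-TZVP//B3LYP-D3(BJ)/def2-SVP in the gas phase of path 2 and that of path 1 lie 0.7 kcal/mol apart, which counts as about the same. In the calculation, path 1 and path 2 lie too close to name a winner. Across the set, the barrier in electronic energy above the separated molecules at ωB97M-V/def2-TZVP//B3LYP-D3(BJ)/def2-SVP in the gas phase of path 4 lies 3.7 kcal/mol above that of path 1.

Next, the geometry of each saddle point. For path 1, C7-C1 at the transition state of path 1, 2.03 Å, is shorter than C6-C4, 2.66 Å. For path 2, C7-C1 at the transition state of path 2, 2.04 Å, is shorter than C6-C4, 2.60 Å. In the other pairing, C7-C4 at the transition state of path 3, 2.37 Å, is longer than C6-C1, 2.14 Å. The exo partner looks like this: C7-C4 at the transition state of path 4, 2.37 Å, is longer than C6-C1, 2.13 Å.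

How far have the new bonds come? One definition: bond orders are Wiberg bond orders in the IAO basis, at B3LYP-D3(BJ)/def2-SVP. On path 1, C7-C1 stands at 47% of its change in bond order at the transition state of path 1, while C6-C4 stands at 17% of its change in bond order. On path 2, C7-C1 stands at 46% of its change in bond order at the transition state of path 2, and C6-C4 stands at 19% of its change in bond order. On path 3, C7-C4 stands at 26% of its change in bond order at the transition state of path 3, and C6-C1 stands at 40% of its change in bond order. On path 4, C7-C4 stands at 28% of its change in bond order at the transition state of path 4, and C6-C1 stands at 41% of its change in bond order. As for position along the reaction, the transition state is early in all four paths.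

The product side, for completeness: in rising order of the reaction energy in electronic energy between the separate, relaxed molecules of the two sides at ωB97M-V/def2-TZVP//B3LYP-D3(BJ)/def2-SVP in the gas phase: path 2, -51.0 kcal/mol, and path 3, -50.5 kcal/mol, and path 1, -50.2 kcal/mol, and path 4, -50.2 kcal/mol, about the same.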